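`[RhH2+:1]<-1<-2(<-[OH]C)(<-[P:2](c3ccccc3)(c3ccccc3)CC[P:3]1(c1ccccc1)c1ccccc1)<-[CH2:4]=[CH:6]2Cn1cc(N2C(O[C@H](C2)CO)=O)cc1`

The groups beside Rh1 come first: P2 and P3 with their phenyl groups, H1, a second hydride, and the alkene C4-C6. Here is the step: `[RhH2+:1]<-1<-2(<-[OH]C)(<-[P:2](c3ccccc3)(c3ccccc3)CC[P:3]1(c1ccccc1)c1ccccc1)<-[CH2:4]=[CH:6]2Cn1cc(N2C(O[C@H](C2)CO)=O)cc1>>[RhH+:1]<-1([C@@H:6]([CH3:4])Cn2ccc(N3C[C@H](CO)OC3=O)c2)(<-[P:2](c2ccccc2)(c2ccccc2)CC[P:3]1(c1ccccc1)c1ccccc1)<-[OH]C` What happens here is an insertion of an alkene into one rhodium-hydrogen bond of a cationic dihydride. In the starting complex Rh1 carries bis(diphenylphosphino)ethane and methanol. The neural network potential OrbMol v2 gave the structures and energies. I look along the alkene. C6 carries a methylene, and that methylene leads to the nitrogen of a pyrrole ring with an oxazolidinone on it. The oxazolidinone holds a hydroxymethyl group at its stereocentre. Methanol and the second hydride stay on Rh1 from start to end. The whole is a cation with one charge, computed without a counterion. One arrangement of the ligands was computed. The alkene starts lined up with the bond from Rh1 to H1, so no turn is in the barrier.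

The forecaster had the drawing, the kind of step and a note on the starting form, and no number. It saw an electron-poor cationic metal, held by a rigid chelate, and it judged hydride migration onto the polarised alkene easy, with a low barrier. It sent H1 to the unsubstituted C4, which left C6 on the metal as a secondary alkyl. It thought the methylene arm on C6 pressed against the phenyl groups on phosphorus, and that this raised the barrier slightly and limited the energy gain. It also thought the electron-withdrawing ring nitrogen near C6 strengthened the metal-carbon bond a little. It weighed a new carbon-hydrogen bond and a metal-carbon bond against the lost metal-hydride bond and alkene donation, and it called the step moderately downhill, with the open site partly filled by a weak contact from the new methyl group or the electron-rich ring. It placed the saddle point early to central, with H1 bridging toward C4 as the Rh1-H1 bond stretched.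

Now the calculation. OrbMol v2 imitates ωB97M-V/def2-TZVPD; a small network trained at this level on similar steps corrected the electronic energies. Zero-point energy is not part of the electronic energies, while a hydrogen moves in this step. The scale is gas-phase electronic energy, from the starting minimum. I read a 3.6 kcal/mol barrier. One starting conformer underlies the barrier. The forecast of 7.0 kcal/mol for the barrier was 3.4 kcal/mol too high. Now the end of the step. The second minimum sits 1.7 kcal/mol below the first. I also read a return barrier of 5.3 kcal/mol. On end minus start the forecaster gave -7.0 kcal/mol, which is 5.3 kcal/mol too low.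

Next, the bonds. C4-H1 forms, and Rh1-H1 and Rh1-C4 pass into an agostic contact. The drawing omits it, but at the end H1 and C4 are still held by Rh1, an agostic contact. I follow H1 first. Rh1-H1 is 1.57 Å in the starting form, 1.62 Å at the top of the barrier and 1.83 Å in the final form. On Rh1-H1 at the saddle point the forecaster offered 1.72 Å, which is 0.10 Å too long. Then I track the carbons. In the starting form Rh1-C4 is 2.26 Å, at the top of the barrier 2.23 Å, in the final form 2.31 Å. At the top of the barrier Rh1-C6 is 2.14 Å, in the final form 2.06 Å. In the starting form C6-C4 is 1.37 Å, at the top of the barrier 1.42 Å, in the final form 1.49 Å. The phosphorus atoms come after that. Rh1-P2 runs from 2.39 Å in the starting form to 2.34 Å at the top of the barrier and to 2.25 Å in the final form. Rh1-P3 stands at 2.31 Å at the top of the barrier, against 2.27 Å in the starting form and 2.35 Å in the final form. Last, the new bond. C4-H1 is 1.19 Å in the final form. The saddle-point length of C4-H1 is left out, as the method fixes it less well. This is one step of the cycle, from a complex treated as already formed.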